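Two bonds change in `C/[C-:6]=C(\N)[N@+:8](C)(N)[CH:2](C)C>>C/[C:6](=C(\N)[N:8](C)N)[CH:2](C)C`: C2-C6 forms and C2-N8 breaks. I start with the left side. C6 carries the formal negative charge. It sits in a carbon-carbon double bond and holds one methyl group. N8 carries the formal positive charge and has four substituents: a methyl group, an amino group, C2, and the alkene carbon. That alkene carbon also holds a second amino group, and it links C6 to N8. So C6 and N8 are one atom apart. C2 bears two methyl groups and one hydrogen. The two formal charges cancel, so the molecule is neutral overall.

Now the right side. C2 is bonded to C6, and its two methyl groups and its hydrogen stay in place. C6 now holds a methyl group and C2, and it keeps its double bond. N8 has three substituents and no formal charge. The right side shows no formal charges at all. So I am dealing with one group, the one attached through C2, moving from N8 to C6 within a single molecule.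

I fix my terms before any number comes in. Unless something else is named, an energy here is an electronic energy at B3LYP-D3(BJ)/def2-SVP in the gas phase, and a barrier is counted from the minimum at the reactant end of the path. The bond orders are of Wiberg's kind, in the IAO basis. The path has a single stage. Three things are open for me now: where the top of the climb lies, how high it stands, and how the bond orders stand there.

Where does the transition state lie? The transition state comes at 40% of the stretch of the path in which the bonds change.

I look at C2 and its two partners, C6 and N8: at 40% of the stretch of the path in which the bonds change the electronic energy at B3LYP-D3(BJ)/def2-SVP in the gas phase is 34.4 kcal/mol above the minimum at the reactant end of the path, with C2-C6 at 2.55 Å (bond order 0.37), C2-N8 at 2.23 Å (0.32).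

How high is the barrier? I arrive at a barrier of 34.4 kcal/mol in electronic energy above the minimum at the reactant end of the path at B3LYP-D3(BJ)/def2-SVP in the gas phase. Right beside it I put a barrier of 42.1 kcal/mol in electronic energy above the minimum at the reactant end of the path at ωB97M-V/def2-TZVP//B3LYP-D3(BJ)/def2-SVP in the gas phase.

How do the bond orders of the two changing bonds stand at the transition state? The two forming and breaking bonds have made 50% of their change in bond order at the transition state, on average: by that measure (under 40% early, over 60% late) it is central; where it lies on the way, in per cent of the stretch, is another measure.

I go on along the path and keep my eyes on C2, with C6 on one side and N8 on the other: at 98% of the stretch of the path in which the bonds change the electronic energy at B3LYP-D3(BJ)/def2-SVP in the gas phase is 11.7 kcal/mol below the minimum at the reactant end of the path, with C2-C6 at 1.94 Å (bond order 0.89), C2-N8 at 2.60 Å (0.01). At 98% of that stretch the path is not yet at its end: the energy there lies 52.4 kcal/mol above the minimum at the product end of the path. For the step as a whole I write down a reaction energy in electronic energy between the minima at the two ends of the path at B3LYP-D3(BJ)/def2-SVP in the gas phase that comes to -64.1 kcal/mol.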